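`Clc1ccc(/[CH:8]=[S+:3]/[O-:2])cc1.FC(F)(F)[C:1]#[CH:7]>>FC(F)(F)[C:1]1=[CH:7][O:2][S:3][C@@H:8]1c1ccc(Cl)cc1`

`Clc1ccc(/[CH:8]=[S+:3]/[O-:2])cc1.CS[C:1]#[CH:7]>>CS[C:1]1=[CH:7][O:2][S:3][C@H:8]1c1ccc(Cl)cc1`

Read from left to right, both reactions drawn here are of one class: each is a 1,3-dipolar cycloaddition of a sulfine (a thiocarbonyl oxide) to an alkyne.

The sulfine is identical in the trifluoromethyl member and the methylthio member. Its carbon, C8, carries one hydrogen and a chlorophenyl ring, with the chlorine opposite the point of attachment. C8 is double-bonded to S3, which bears a formal positive charge, and S3 is bonded to O2, which bears a formal negative charge. The partner in each reaction is a terminal alkyne: C7 carries a hydrogen and C1 carries the substituent.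

The bond changes are also identical. Two bonds form, C8-C1 and O2-C7, and no bond is drawn as breaking. C8-S3 drops to a single bond. C1-C7 is a triple bond in the alkyne and a double bond in the product. The formal charges on S3 and O2 are gone in the drawn product.

The one group that changes is the substituent on C1. It is a trifluoromethyl group in the trifluoromethyl member and a methylthio group, attached through its sulfur, in the methylthio member. This group sits directly on a reacting atom: C1 is the alkyne carbon that takes the new bond to C8.

Each product is a five-membered ring of C1, C7, O2, S3 and C8, with the double bond between C1 and C7. The chlorophenyl ring stays on C8, and the varied group stays on C1.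

A barrier means, for both members, the height above the separated molecules; electronic energy and the gas phase hold for every barrier here; which barrier is the lower is said only for gaps over 1.0 kcal/mol; each structure is the one optimised at B3LYP-D3(BJ)/def2-SVP, whatever the level of its energy.

The barriers at M06-2X/def2-TZVP are 15.4 kcal/mol for the trifluoromethyl member and 17.7 kcal/mol for the methylthio member; the gap is 2.3 kcal/mol, and the lower barrier is the trifluoromethyl member's.

At ωB97M-V/def2-TZVP the barrier is 14.4 kcal/mol for the trifluoromethyl member and 16.8 kcal/mol for the methylthio member: the two lie 2.4 kcal/mol apart, and the trifluoromethyl member has the lower barrier.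

With the change of level the trifluoromethyl member's barrier moves by -1.0 kcal/mol and the methylthio member's by -0.9 kcal/mol; the gap between the two, counted as the methylthio member's barrier less the trifluoromethyl member's, changes from +2.3 kcal/mol to +2.4 kcal/mol, by 0.1 kcal/mol.

Over 566 counted pairs, made of 461 reactions of this class, 0.6 kcal/mol is the median size of a barrier's move and 0.2 kcal/mol that of a gap's; eight of ten gaps move by 0.5 kcal/mol or less; of the 259 pairs whose gap is called at M06-2X/def2-TZVP, the order is kept at ωB97M-V/def2-TZVP by 251, turned round by none and too close to call for 8; this pair is one of those counted.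

Where a further pair of the class comes in, the gap at ωB97M-V/def2-TZVP is usually found within 0.5 kcal/mol of the gap at M06-2X/def2-TZVP; a single barrier is another matter: its median move, 0.6 kcal/mol, is at least twice the gap's, 0.2 kcal/mol; how true either level is lies outside these numbers.

For this pair the gap's move is 0.1 kcal/mol: within the 0.5 kcal/mol of eight in ten; the pair's order holds: the trifluoromethyl member has the lower barrier at M06-2X/def2-TZVP and at ωB97M-V/def2-TZVP.

How often such an estimate holds was counted on some computed cases of the class; for further cases it may hold less often.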